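Which alkene geometry has the lower barrier in front of it when the hydrogen on the oxygen-bearing carbon of `C=C/C=C\COC(C)(C)C` moves to the other end of the chain?

As someone who makes molecules, I start with the drawing and put labels on it: `CC(C)(C)O[CH2:9]/[CH:1]=[CH:8]\[CH:3]=[CH2:2]`. C9 carries the tert-butoxy group and H9. C9 is joined to C1, C1 is double-bonded to C8, C8 is joined to C3, and C3 is double-bonded to the terminal carbon C2. That gives a chain of five carbons, with C9 at one end and the methylene end C2 at the other. In the drawing, C9 and C3 stand on the same side of the double bond C1-C8.

Now the bookkeeping. H9 leaves C9 and lands on C2: H9-C9 breaks and H9-C2 forms. The double bonds move along the chain. C9-C1 rises to a double bond, C8-C3 rises to a double bond, C1-C8 drops to a single bond, and C3-C2 drops to a single bond. That makes four carbon-carbon bonds that change order and two bonds to hydrogen that change hands. C2 starts with two hydrogens and finishes as a methyl group with three, while C9 starts with two hydrogens and keeps one. No bond of the tert-butoxy group is touched. The hydrogen moves within one molecule, so each path has one reactant and one product.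

Both paths make and break exactly these bonds, so the fork lies in the name and in the shape of the product. One is the inward one-five shift to ZZ-alkenes: `CC(C)(C)O[CH2:9]/[CH:1]=[CH:8]\[CH:3]=[CH2:2]>>CC(C)(C)O/[CH:9]=[CH:1]\[CH:8]=[CH:3]/[CH3:2]`. In that product the oxygen and C8 stand on the same side of the new double bond C9-C1. The other is the outward one-five shift to EZ-alkenes: `CC(C)(C)O[CH2:9]/[CH:1]=[CH:8]\[CH:3]=[CH2:2]>>CC(C)(C)O/[CH:9]=[CH:1]/[CH:8]=[CH:3]\[CH3:2]`. In that product the oxygen and C8 stand on opposite sides of C9-C1. In both products, C1 and C2 stand on the same side of C8-C3.

For the bond changes and charges ahead, the charges are IAO charges and the bond orders are of Wiberg's kind, in the IAO basis, at B3LYP-D3(BJ)/def2-SVP. Three questions are open. At each saddle point, how far has the hydrogen gone from C9 and toward C2? How high is each barrier, counted from the one shared reactant? And what do the two saddle points look like side by side?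

Follow the inward path up to its saddle point. There, H9-C9 and H9-C2 are about equally far along at the transition state of the inward one-five shift to ZZ-alkenes path, and the calculation places a charge of 0.14 e on H9 at the transition state of the inward one-five shift to ZZ-alkenes path. The outward path gets the same two questions. There, H9-C9 and H9-C2 are about equally far along at the transition state of the outward one-five shift to EZ-alkenes path, and the calculation places a charge of 0.12 e on H9 at the transition state of the outward one-five shift to EZ-alkenes path. Seen along the whole shift, the transition state is central in both paths.

Now for the heights, which is what a chemist planning a heating step asks about. Energies are given in electronic energy at ωB97M-V/def2-TZVP//B3LYP-D3(BJ)/def2-SVP in the gas phase, unless something else is named, and a barrier is counted from the reactant at its lowest located minimum. For these two saddle points, from the outward one-five shift to EZ-alkenes path to the inward one-five shift to ZZ-alkenes path the barrier in electronic energy above the reactant at its lowest located minimum at ωB97M-V/def2-TZVP//B3LYP-D3(BJ)/def2-SVP in the gas phase goes up by 5.2 kcal/mol, from 33.1 kcal/mol to 38.3 kcal/mol. The outward one-five shift to EZ-alkenes path is favoured over the inward one-five shift to ZZ-alkenes path, of the paths computed.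

What do the bonds and charges at the two saddle points look like when set next to each other? The two paths are about the same in the share of its change in bond order that H9-C2 has made, the share of its change in bond order that H9-C9 has made, the charge on C9 and the charge on C2, all at the transition state.

And the two products, with their different geometry at the new double bond? The reaction energy in electronic energy between the separate, relaxed molecules of the two sides at ωB97M-V/def2-TZVP//B3LYP-D3(BJ)/def2-SVP in the gas phase on the outward one-five shift to EZ-alkenes path, -7.4 kcal/mol, and that on the inward one-five shift to ZZ-alkenes path, -7.7 kcal/mol, are about the same.

One last look: how does the comparison read with the energies taken from the method that produced the structures? The barrier in electronic energy above the reactant at its lowest located minimum at B3LYP-D3(BJ)/def2-SVP in the gas phase on the outward one-five shift to EZ-alkenes path, 28.7 kcal/mol, is lower than that on the inward one-five shift to ZZ-alkenes path, 33.4 kcal/mol.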